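`O[CH2:3][CH3:5].CC=[C:8]=[NH:1]`

Look at the ring of six atoms that the reacting atoms form at the saddle point: N1, C8, H3, C3, C5 and H5. You can trace it yourself from the labelled reaction, `O[CH2:3][CH3:5].CC=[C:8]=[NH:1]>>O[CH:3]=[CH2:5].C/C=[CH:8]\[NH2:1]`.

What does each molecule bring? The alcohol `[CH3:5][CH2:3]O` brings C3 and C5, each with a hydrogen that leaves. The partner `CC=[C:8]=[NH:1]` brings C8 and N1, joined by a double bond as drawn. Two hydrogens change owner in the same step. C3-H3 breaks and C8-H3 forms. C5-H5 breaks and N1-H5 forms. Between the two carbons that gave up a hydrogen, C3-C5 rises to a double bond. On the other side, C8-N1 drops to a single bond. What is left? The enol `C=CO` and the enamine `C/C=C\N`.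

Where do the structures come from? The saddle point and the minima on both sides were optimised at B3LYP-D3(BJ)/def2-SVP, and every other level you will meet today is a single point on those structures. Before any energy, note the convention: the level is B3LYP-D3(BJ)/def2-SVP in the gas phase and the energies are given in electronic energy, unless something else is named; a barrier is counted from the separated molecules.

Now the questions. How high is the climb to this saddle point? And how much does that number depend on the level named beside it?

Take the shifts one level at a time, and start with the level whose name is that of the geometry's own level minus the dispersion term. Here going from B3LYP-D3(BJ)/def2-SVP to B3LYP/def2-SVP//B3LYP-D3(BJ)/def2-SVP, in electronic energy in the gas phase, raises the barrier, counted from the separated molecules, by 4.8 kcal/mol. What about the two levels with the triple-zeta basis set? For one of them, going from B3LYP-D3(BJ)/def2-SVP to M06-2X/def2-TZVP//B3LYP-D3(BJ)/def2-SVP, in electronic energy in the gas phase, raises the barrier, counted from the separated molecules, by 11.1 kcal/mol. For the other, going from B3LYP-D3(BJ)/def2-SVP to ωB97M-V/def2-TZVP//B3LYP-D3(BJ)/def2-SVP, in electronic energy in the gas phase, raises the barrier, counted from the separated molecules, by 11.0 kcal/mol.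

With the shifts noted, you can write down the barriers themselves, in the same order of levels: keeping the structures of the saddle point and of the minima on both sides as B3LYP-D3(BJ)/def2-SVP gave them, the barrier in electronic energy above the separated molecules in the gas phase is 38.8 kcal/mol at B3LYP-D3(BJ)/def2-SVP, 43.6 kcal/mol at B3LYP/def2-SVP, 49.9 kcal/mol at M06-2X/def2-TZVP and 49.8 kcal/mol at ωB97M-V/def2-TZVP.

Does the energy of the whole step depend on the level as well? At the geometry's own level the calculation gives a -7.2 kcal/mol reaction energy in electronic energy between the separate, relaxed molecules of the two sides at B3LYP-D3(BJ)/def2-SVP in the gas phase. Next in our order stands a -6.6 kcal/mol reaction energy in electronic energy between the separate, relaxed molecules of the two sides at B3LYP/def2-SVP//B3LYP-D3(BJ)/def2-SVP in the gas phase. The third entry for your notes is a -5.9 kcal/mol reaction energy in electronic energy between the separate, relaxed molecules of the two sides at M06-2X/def2-TZVP//B3LYP-D3(BJ)/def2-SVP in the gas phase. The remaining level yields a -6.1 kcal/mol reaction energy in electronic energy between the separate, relaxed molecules of the two sides at ωB97M-V/def2-TZVP//B3LYP-D3(BJ)/def2-SVP in the gas phase.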